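Start with what you can read off the drawing: `CN1[CH2:4][CH:7]=[C:2](Oc2ccccc2)[CH2:8]1>>Cn1[cH:4][cH:7][c:2](Oc2ccccc2)[cH:8]1.[H][H]`. What sits on the reacting atoms? C4 and C8 are ring carbons, each bonded to the ring nitrogen, and that nitrogen carries a methyl group. C4 bears H4, and C8 bears H8. C2 stands next to C8 and carries the phenoxy group, while C7 stands next to C4 and carries one hydrogen.

What has to change? H4-C4 breaks, C8-H8 breaks and H4-H8 forms. C4-C7 and C2-C8 gain double-bond character, and C7-C2 drops to a single bond. As drawn, from left to right, this step is a loss of dihydrogen from a five-membered ring (a 1,4-elimination across the ring).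

How high should the climb be? The forecaster reasoned that both carbon-hydrogen bonds would stretch substantially before the forming bond paid anything back. It expected the ring nitrogen to help slightly and the phenoxy group to change little.

And where should the step end? The forecaster thought the two carbon-hydrogen bonds lost would be strong compared with the one bond gained. It expected the pyrrole ring to bring a smaller gain than a benzene ring would. It concluded that the step would end marginally uphill.

Now you can turn to the calculation. Unless something else is named, an energy here is an electronic energy at ωB97M-V/def2-TZVP on geometries from B3LYP-D3(BJ)/def2-SVP in the gas phase, and a barrier is counted from the reactant at its lowest located minimum. How high is the saddle point, then? The step faces a barrier of 49.8 kcal/mol in electronic energy above the reactant at its lowest located minimum at ωB97M-V/def2-TZVP//B3LYP-D3(BJ)/def2-SVP in the gas phase. The blind forecast of 44.0 kcal/mol for the barrier in electronic energy above the reactant at its lowest located minimum at ωB97M-V/def2-TZVP//B3LYP-D3(BJ)/def2-SVP in the gas phase lies 5.8 kcal/mol under the calculated value.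

From where can you count? You have a second starting point to look at, the minimum that the path itself reaches on the reactant side. Here the calculation has a barrier of 49.8 kcal/mol in electronic energy above the minimum at the reactant end of the path at ωB97M-V/def2-TZVP//B3LYP-D3(BJ)/def2-SVP in the gas phase.

What happens if you keep the structures and change only the method used for the energy? With the saddle point and the minima on both sides kept as optimised at B3LYP-D3(BJ)/def2-SVP, the barrier in electronic energy above the reactant at its lowest located minimum in the gas phase comes to 47.0 kcal/mol at B3LYP-D3(BJ)/def2-SVP, 51.0 kcal/mol at M06-2X/6-311+G(d,p), 50.6 kcal/mol at M06-2X/def2-TZVP, 51.1 kcal/mol at ωB97X-D/def2-TZVP and 49.8 kcal/mol at ωB97M-V/def2-TZVP. Now take the shifts one at a time. Set against B3LYP-D3(BJ)/def2-SVP, M06-2X/6-311+G(d,p)//B3LYP-D3(BJ)/def2-SVP raises the barrier, counted from the reactant at its lowest located minimum, by 4.0 kcal/mol, both in electronic energy in the gas phase. Next, set against B3LYP-D3(BJ)/def2-SVP, M06-2X/def2-TZVP//B3LYP-D3(BJ)/def2-SVP raises the barrier, counted from the reactant at its lowest located minimum, by 3.6 kcal/mol, both in electronic energy in the gas phase. Finally, set against B3LYP-D3(BJ)/def2-SVP, ωB97X-D/def2-TZVP//B3LYP-D3(BJ)/def2-SVP raises the barrier, counted from the reactant at its lowest located minimum, by 4.0 kcal/mol, both in electronic energy in the gas phase.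

Where does the step lead? Between the two ends of the path you get a reaction energy in electronic energy between the minima at the two ends of the path at ωB97M-V/def2-TZVP//B3LYP-D3(BJ)/def2-SVP in the gas phase that comes to 8.0 kcal/mol. Beside it stands a reaction energy in electronic energy between the minima at the two ends of the path at B3LYP-D3(BJ)/def2-SVP in the gas phase that comes to 5.7 kcal/mol. You can also take the two sides apart, as molecules on their own. For these the calculation holds a reaction energy in electronic energy between the separate, relaxed molecules of the two sides at ωB97M-V/def2-TZVP//B3LYP-D3(BJ)/def2-SVP in the gas phase that comes to 9.5 kcal/mol. The blind forecast of 2.0 kcal/mol for the reaction energy in electronic energy between the separate, relaxed molecules of the two sides at ωB97M-V/def2-TZVP//B3LYP-D3(BJ)/def2-SVP in the gas phase lies 7.5 kcal/mol under the calculated value.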